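How high is the barrier of the step `C[CH2:9][C:1][O:6]C>>C/[CH:9]=[CH:1]/[O:6]C` at each level applied to it, and how far does each single-point level stand from the level of the geometry?

H9-C1 has to form and H9-C9 has to break. In the reactant, C1 is bonded to two atoms only, C9 and O6, and carries no hydrogen. C9 carries a methyl group, H9 and one further hydrogen, and O6 carries a methyl group. In the product, C1 holds the former H9, and C9 keeps one hydrogen beside its methyl group. C9-C1 rises to a double bond. The heavy atoms keep their connections on both sides, and H9 is the one atom that changes its partner. As drawn, from left to right, this step is a 1,2-shift of hydrogen in a singlet carbene.

The saddle point of this step and the minima on both sides were optimised at B3LYP-D3(BJ)/def2-SVP, and the other two levels are single points on those structures. What barrier does the level of the geometry give? What do the two single-point levels give on the same structures? And how large is each shift against the level of the geometry?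

The level is B3LYP-D3(BJ)/def2-SVP in the gas phase and the energies are given in electronic energy, unless something else is named; a barrier is counted from the minimum at the reactant end of the path. The step, with H9 passing from C9 to C1, has a 20.2 kcal/mol barrier in electronic energy above the minimum at the reactant end of the path at B3LYP-D3(BJ)/def2-SVP in the gas phase. A single point with the same functional and another basis set yields a 22.8 kcal/mol barrier in electronic energy above the minimum at the reactant end of the path at B3LYP-D3(BJ)/6-31G(d)//B3LYP-D3(BJ)/def2-SVP in the gas phase. A further single point, with functional and basis set both exchanged, yields a 21.4 kcal/mol barrier in electronic energy above the minimum at the reactant end of the path at ωB97X-D/6-311+G(d,p)//B3LYP-D3(BJ)/def2-SVP in the gas phase.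

Now the reaction energies, in the same order of levels. The step from the carbene to the product has a reaction energy in electronic energy between the minima at the two ends of the path at B3LYP-D3(BJ)/def2-SVP in the gas phase that comes to -51.1 kcal/mol. The single point with the other basis set brings a reaction energy in electronic energy between the minima at the two ends of the path at B3LYP-D3(BJ)/6-31G(d)//B3LYP-D3(BJ)/def2-SVP in the gas phase that comes to -49.8 kcal/mol. The remaining single point brings a reaction energy in electronic energy between the minima at the two ends of the path at ωB97X-D/6-311+G(d,p)//B3LYP-D3(BJ)/def2-SVP in the gas phase that comes to -48.5 kcal/mol.

That leaves the shifts of the barrier, again level by level. For the first of the single points, in electronic energy in the gas phase, the change from B3LYP-D3(BJ)/def2-SVP to B3LYP-D3(BJ)/6-31G(d)//B3LYP-D3(BJ)/def2-SVP raises the barrier, counted from the minimum at the reactant end of the path, by 2.7 kcal/mol. For the second, in electronic energy in the gas phase, the change from B3LYP-D3(BJ)/def2-SVP to ωB97X-D/6-311+G(d,p)//B3LYP-D3(BJ)/def2-SVP raises the barrier, counted from the minimum at the reactant end of the path, by 1.2 kcal/mol.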